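The bonds to name in `[CH:3]#[N+:7][S-:8].C1C[CH:9]=[C:2](C2OCCO2)C1>>C1C[C@@H:9]2[CH:3]=[N:7][S:8][C@:2]2(C2OCCO2)C1` are C3-C9 and S8-C2, and both are new. The nitrile sulfide carbon C3, which bears one hydrogen, joins the ring carbon C9. The terminal sulfur S8 joins C2, the ring carbon that carries the ring with two oxygen atoms. C3-N7 drops to a double bond, and C9-C2 drops to a single bond. The product carries a new five-membered ring.

The step drawn here, read from left to right, is a 1,3-dipolar cycloaddition of a nitrile sulfide to an alkene.

Three things stay open here. How high is the saddle point above the starting molecules? How far does that height move from one kind of energy to the next? And what happens to it when the level of theory or the surrounding medium changes?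

The height needs a convention before it can be stated. Barriers are counted from the separated molecules; unless something else is named they are given in electronic energy, in the gas phase, at ωB97M-V/def2-TZVP//B3LYP-D3(BJ)/def2-SVP. On that footing the calculation gives an 8.2 kcal/mol barrier in electronic energy above the separated molecules at ωB97M-V/def2-TZVP//B3LYP-D3(BJ)/def2-SVP in the gas phase.

Does that figure stay put when the kind of energy changes? Begin with the vibrations. Zero-point energy is the vibrational energy a molecule retains even at absolute zero, added here to the electronic energy. Counting it gives a 9.3 kcal/mol barrier in electronic energy with zero-point energy above the separated molecules at ωB97M-V/def2-TZVP//B3LYP-D3(BJ)/def2-SVP in the gas phase. Enthalpy is the next term, and the step shows an 8.6 kcal/mol barrier in enthalpy above the separated molecules at ωB97M-V/def2-TZVP//B3LYP-D3(BJ)/def2-SVP in the gas phase. Free energy comes next, and here the saddle point stands at a 20.7 kcal/mol barrier in free energy (harmonic, 1 atm) above the separated molecules at ωB97M-V/def2-TZVP//B3LYP-D3(BJ)/def2-SVP in the gas phase.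

Two choices remain within free energy: the treatment of the low modes and the standard state. Treating the low modes differently gives a 21.0 kcal/mol barrier in free energy (low modes after Grimme, 1 atm) above the separated molecules at ωB97M-V/def2-TZVP//B3LYP-D3(BJ)/def2-SVP in the gas phase. Moving the standard state, with harmonic modes, gives an 18.8 kcal/mol barrier in free energy (harmonic, 1 M) above the separated molecules at ωB97M-V/def2-TZVP//B3LYP-D3(BJ)/def2-SVP in the gas phase. With both changes in place, the step stands at a 19.1 kcal/mol barrier in free energy (low modes after Grimme, 1 M) above the separated molecules at ωB97M-V/def2-TZVP//B3LYP-D3(BJ)/def2-SVP in the gas phase.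

Now the level of theory. What does each method make of one and the same saddle point? With the saddle point and the minima on both sides kept as optimised at B3LYP-D3(BJ)/def2-SVP, the barrier in electronic energy above the separated molecules in the gas phase comes to 3.2 kcal/mol at B3LYP-D3(BJ)/def2-SVP, 7.2 kcal/mol at M06-2X/6-31G(d), 5.6 kcal/mol at PBE0-D3(BJ)/def2-TZVP, 7.6 kcal/mol at ωB97X-D/def2-SVP and 8.2 kcal/mol at ωB97M-V/def2-TZVP. The level that produced the geometry serves as the reference for three of these. Set against B3LYP-D3(BJ)/def2-SVP, M06-2X/6-31G(d)//B3LYP-D3(BJ)/def2-SVP raises the barrier, counted from the separated molecules, by 4.0 kcal/mol, both in electronic energy in the gas phase. Set against B3LYP-D3(BJ)/def2-SVP, PBE0-D3(BJ)/def2-TZVP//B3LYP-D3(BJ)/def2-SVP raises the barrier, counted from the separated molecules, by 2.4 kcal/mol, both in electronic energy in the gas phase. Set against B3LYP-D3(BJ)/def2-SVP, ωB97X-D/def2-SVP//B3LYP-D3(BJ)/def2-SVP raises the barrier, counted from the separated molecules, by 4.4 kcal/mol, both in electronic energy in the gas phase.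

The last question is the surrounding medium, taken here through two continuum models in each of two solvents. Going from the gas phase to a conductor-like polarizable continuum model of toluene at B3LYP-D3(BJ)/def2-SVP, in electronic energy, raises the barrier, counted from the separated molecules, by 1.4 kcal/mol, and going from the gas phase to the SMD (solvation model based on density) continuum model of toluene at B3LYP-D3(BJ)/def2-SVP, in electronic energy, raises the barrier, counted from the separated molecules, by 2.3 kcal/mol. Going from the gas phase to a conductor-like polarizable continuum model of acetonitrile at B3LYP-D3(BJ)/def2-SVP, in electronic energy, raises the barrier, counted from the separated molecules, by 2.5 kcal/mol, and going from the gas phase to the SMD (solvation model based on density) continuum model of acetonitrile at B3LYP-D3(BJ)/def2-SVP, in electronic energy, raises the barrier, counted from the separated molecules, by 3.0 kcal/mol.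

Where does the step lead? The path has a reaction energy in electronic energy between the minima at the two ends of the path at B3LYP-D3(BJ)/def2-SVP in the gas phase that comes to -41.6 kcal/mol. The step ends on a reaction energy in electronic energy between the minima at the two ends of the path at ωB97M-V/def2-TZVP//B3LYP-D3(BJ)/def2-SVP in the gas phase that comes to -49.7 kcal/mol.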